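`C[Se@@:9](=[O:8])[C:3](C)(C)[CH2:1]C(F)F`

Notes to self on one elimination with two exits. What the two paths share: the starting molecule, `C[Se@:9](=[O:8])[C:3](C)([CH3:2])CC(F)F`. Selenium Se9 carries a methyl group, the oxygen O8 and the quaternary carbon C3. C3 in turn carries two methyl groups and a methylene carbon, and that methylene carbon bears the difluoromethyl group. Both paths have the same outline. O8 picks up a hydrogen from a carbon next to C3, the C3-Se9 bond breaks, and `C[Se:9][OH:8]` leaves. Se9 keeps its methyl group and O8 throughout. The fluorines stay on their carbon, and a new carbon-carbon double bond ends up at C3.

The fork is which hydrogen goes. On the methyl hydrogen path it is H2, from one of the two methyl groups on C3: `C[Se@:9](=[O:8])[C:3](C)(CC(F)F)[CH3:2]>>C[Se:9][OH:8].C[C:3](CC(F)F)=[CH2:2]`. Here H2-O8 forms, while H2-C2 and C3-Se9 break. O8-Se9 drops to a single bond and C2-C3 rises to a double bond, giving `C=C(C)CC(F)F`, a molecule with its double bond at the end of the chain and a methylene carbon between that bond and the difluoromethyl group.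

On the methylene hydrogen path it is H1, from C1: `C[Se@@:9](=[O:8])[C:3](C)(C)[CH2:1]C(F)F>>C[Se:9][OH:8].C[C:3](C)=[CH:1]C(F)F`. Here H1-O8 forms, while H1-C1 and C3-Se9 break. O8-Se9 drops to a single bond and C1-C3 rises to a double bond, giving `C[C:3](C)=[CH:1]C(F)F`, where both methyl groups stay on C3 and the difluoromethyl group sits directly on C1. The drawings of the starting molecule for the two paths are mirror images, but either enantiomer can take either path.

Open questions for both saddle points. How long are the three changing bonds? How far has each one come? How high is each barrier from the shared starting molecule? Which path has the lower barrier, and by how much? And where do the two transition states differ?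

Start with the methyl hydrogen path, where the optimised structure has H2-O8 at 1.33 Å and H2-C2 at 1.29 Å and C3-Se9 at 2.56 Å at the transition state of the methyl hydrogen path. How far have these bonds come? Bond orders are Wiberg bond orders in the IAO basis, at B3LYP-D3(BJ)/def2-SVP. For the moving hydrogen, H2-O8 stands at 43% of its change in bond order at the transition state of the methyl hydrogen path, and H2-C2 stands at 45% of its change in bond order. For the bond to selenium, C3-Se9 stands at 48% of its change in bond order.

Now the energy of this saddle point. What follows is electronic energy at ωB97M-V/def2-TZVP on geometries from B3LYP-D3(BJ)/def2-SVP in the gas phase, with each barrier counted from the reactant at its lowest located minimum, wherever nothing else is named. This path has a 17.2 kcal/mol barrier in electronic energy above the reactant at its lowest located minimum at B3LYP-D3(BJ)/def2-SVP in the gas phase on the methyl hydrogen path.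

Turning to the methylene hydrogen path, the optimised structure shows H1-O8 at 1.28 Å and H1-C1 at 1.33 Å and C3-Se9 at 2.50 Å at the transition state of the methylene hydrogen path. For the moving hydrogen, H1-O8 stands at 46% of its change in bond order, and H1-C1 stands at 47% of its change in bond order. For the bond to selenium, C3-Se9 stands at 43% of its change in bond order. This path has a 13.6 kcal/mol barrier in electronic energy above the reactant at its lowest located minimum at B3LYP-D3(BJ)/def2-SVP in the gas phase on the methylene hydrogen path.

Next, the two paths side by side: going from the methylene hydrogen path to the methyl hydrogen path raises the barrier in electronic energy above the reactant at its lowest located minimum at ωB97M-V/def2-TZVP//B3LYP-D3(BJ)/def2-SVP in the gas phase by 3.2 kcal/mol, from 21.7 kcal/mol to 24.9 kcal/mol. With that gap, the methylene hydrogen path is favoured over the methyl hydrogen path, of the paths computed.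

What sets the two saddle points apart? Take the bond that both paths break, the one to selenium: C3-Se9 at the transition state of the methyl hydrogen path, 2.56 Å, is longer than that bond at the transition state of the methylene hydrogen path, 2.50 Å. Then the moving hydrogen, between its carbon and O8. At the transition state of the methylene hydrogen path, H1-C1 and H1-O8 are about equally far along. At the transition state of the methyl hydrogen path, H2-C2 and H2-O8 are about equally far along. How does the bond to selenium compare with the bond to carbon on the methyl hydrogen path? C3-Se9 and H2-C2 are about equally far along at the transition state of the methyl hydrogen path. And where along the path does each saddle point stand? The transition state is central in both paths. Finally, the product side of each path: the reaction energy in electronic energy between the separate, relaxed molecules of the two sides at ωB97M-V/def2-TZVP//B3LYP-D3(BJ)/def2-SVP in the gas phase on the methyl hydrogen path, 1.3 kcal/mol, is lower than that on the methylene hydrogen path, 2.6 kcal/mol.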